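`COC[Se:6]C.C[C:4](=[O:9])[O:7][OH:1]`

Question: how high is the barrier of the step below, and how far does that number differ from level to level?

Answer: Se6 carries a methyl group and a methoxymethyl group. In the peracid, O1 carries H1 and is bonded to O7; O7 sits on C4, which also holds the carbonyl oxygen O9 and a methyl group. The step as drawn is `COC[Se:6]C.C[C:4](=[O:9])[O:7][OH:1]>>COC[Se@@:6](C)=[O:1].C[C:4]([OH:9])=[O:7]`. The step drawn here, read from left to right, is an oxidation of a selenide to the selenoxide by a peracid. The drawn structures show that Se6-O1 forms and O1-O7 breaks, while O1-H1 breaks and H1-O9 forms in the same step. C4-O9 drops to a single bond, and O7-C4 rises to a double bond.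

How high does the saddle point stand, and what energy belongs to the whole step? The saddle point and the minima on both sides were optimised at B3LYP-D3(BJ)/def2-SVP, and every other level here is a single point on those structures. Barriers are counted from the separated molecules; unless something else is named they are given in electronic energy, in the gas phase, at B3LYP-D3(BJ)/def2-SVP. At the geometry's own level the calculation gives a barrier of 2.7 kcal/mol in electronic energy above the separated molecules at B3LYP-D3(BJ)/def2-SVP in the gas phase. The whole step comes to a reaction energy of -22.8 kcal/mol in electronic energy between the separate, relaxed molecules of the two sides at B3LYP-D3(BJ)/def2-SVP in the gas phase.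

What does a change of basis set do to these numbers? With B3LYP-D3(BJ)/6-31G(d) as the single point, the calculation yields a barrier of 2.3 kcal/mol in electronic energy above the separated molecules at B3LYP-D3(BJ)/6-31G(d)//B3LYP-D3(BJ)/def2-SVP in the gas phase. The step itself then has a reaction energy of -21.1 kcal/mol in electronic energy between the separate, relaxed molecules of the two sides at B3LYP-D3(BJ)/6-31G(d)//B3LYP-D3(BJ)/def2-SVP in the gas phase. Going from B3LYP-D3(BJ)/def2-SVP to B3LYP-D3(BJ)/6-31G(d)//B3LYP-D3(BJ)/def2-SVP, in electronic energy in the gas phase, moves the barrier, counted from the separated molecules, by 0.4 kcal/mol, which counts as about the same.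

The next basis set gives a barrier of 2.9 kcal/mol in electronic energy above the separated molecules at B3LYP-D3(BJ)/def2-TZVP//B3LYP-D3(BJ)/def2-SVP in the gas phase. For the whole step there stands a reaction energy of -29.9 kcal/mol in electronic energy between the separate, relaxed molecules of the two sides at B3LYP-D3(BJ)/def2-TZVP//B3LYP-D3(BJ)/def2-SVP in the gas phase. Going from B3LYP-D3(BJ)/def2-SVP to B3LYP-D3(BJ)/def2-TZVP//B3LYP-D3(BJ)/def2-SVP, in electronic energy in the gas phase, moves the barrier, counted from the separated molecules, by 0.2 kcal/mol, which counts as about the same.

What does PBE0-D3(BJ)/def2-SVP give on the same structures? The saddle point comes out with a barrier of 6.5 kcal/mol in electronic energy above the separated molecules at PBE0-D3(BJ)/def2-SVP//B3LYP-D3(BJ)/def2-SVP in the gas phase. The two sides are separated by a reaction energy of -22.4 kcal/mol in electronic energy between the separate, relaxed molecules of the two sides at PBE0-D3(BJ)/def2-SVP//B3LYP-D3(BJ)/def2-SVP in the gas phase. Going from B3LYP-D3(BJ)/def2-SVP to PBE0-D3(BJ)/def2-SVP//B3LYP-D3(BJ)/def2-SVP, in electronic energy in the gas phase, raises the barrier, counted from the separated molecules, by 3.8 kcal/mol.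

And what of ωB97X-D/def2-TZVP? Here the computed saddle point has a barrier of 13.7 kcal/mol in electronic energy above the separated molecules at ωB97X-D/def2-TZVP//B3LYP-D3(BJ)/def2-SVP in the gas phase. The step as a whole has a reaction energy of -29.9 kcal/mol in electronic energy between the separate, relaxed molecules of the two sides at ωB97X-D/def2-TZVP//B3LYP-D3(BJ)/def2-SVP in the gas phase. Going from B3LYP-D3(BJ)/def2-SVP to ωB97X-D/def2-TZVP//B3LYP-D3(BJ)/def2-SVP, in electronic energy in the gas phase, raises the barrier, counted from the separated molecules, by 11.0 kcal/mol.

And what of ωB97M-V/def2-TZVP? The saddle point now has a barrier of 14.2 kcal/mol in electronic energy above the separated molecules at ωB97M-V/def2-TZVP//B3LYP-D3(BJ)/def2-SVP in the gas phase. The whole step comes to a reaction energy of -27.8 kcal/mol in electronic energy between the separate, relaxed molecules of the two sides at ωB97M-V/def2-TZVP//B3LYP-D3(BJ)/def2-SVP in the gas phase. Going from B3LYP-D3(BJ)/def2-SVP to ωB97M-V/def2-TZVP//B3LYP-D3(BJ)/def2-SVP, in electronic energy in the gas phase, raises the barrier, counted from the separated molecules, by 11.5 kcal/mol.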